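The bonds to be made and broken carry their atom labels in `CC(C)c1cccc(-[c:9]2[n:3][s:1][c:2](=O)[o:7]2)c1>>CC(C)c1cccc([C:9]#[N+:3][S-:1])c1.O=[C:2]=[O:7]`. The step drawn here, read from left to right, is a loss of carbon dioxide from a 1,3,4-oxathiazol-2-one to a nitrile sulfide. Two bonds break, C9-O7 and S1-C2, and no two atoms that stand apart in the reactant become bonded in the products. The reactant `CC(C)c1cccc(-[c:9]2[n:3][s:1][c:2](=O)[o:7]2)c1` is a neutral molecule built around a five-membered ring, whose members run from C9 through N3, S1, C2 and O7 and back to C9. In this ring C9 stands between N3 and O7, while C2 stands between S1 and O7. C2 also bears an oxygen outside the ring as a carbonyl group, and this oxygen carries no label. None of the five ring atoms bears hydrogen. The one substituent on the ring is a benzene ring on C9, and that benzene ring carries an isopropyl group at the meta position relative to C9. Breaking C9-O7 and S1-C2 opens the five-membered ring and divides it into two fragments. One fragment holds C2, O7 and the carbonyl oxygen and is carbon dioxide, `O=[C:2]=[O:7]`, in which C2-O7 rises to a double bond. The other fragment is the open chain `CC(C)c1cccc([C:9]#[N+:3][S-:1])c1`, in which C9 keeps the benzene ring and C9-N3 is drawn as a triple bond. In this chain N3 bears a formal positive charge, and S1 is the terminal atom, attached to N3 alone and bearing a formal negative charge. Counted from the reactant at its lowest located minimum: electronic energies, gas phase, geometries from B3LYP-D3(BJ)/def2-SVP throughout. +1.0 kcal/mol: by so much this step's barrier moves from M06-2X/def2-TZVP, 39.8 kcal/mol, to ωB97M-V/def2-TZVP, 40.8 kcal/mol. Eight of ten of the 170 steps of its class computed alike show a move between +0.7 kcal/mol and +1.2 kcal/mol, with a median of +1.1 kcal/mol: this step lies inside that span. For a next step of this class computed alike: add the class's median to the barrier at M06-2X/def2-TZVP and allow for 0.4 kcal/mol: in eight of ten or more of these steps the sum lay that near the barrier at ωB97M-V/def2-TZVP. For this step the sum is 40.9 kcal/mol and the barrier at ωB97M-V/def2-TZVP 40.8 kcal/mol: 0.1 kcal/mol apart, within the allowance; without the median added the miss is 1.0 kcal/mol; this step is one of the 170 steps counted.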